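Notes to self on the carbamoyl shift in `C/[C:4](=[N:1]\O)[N:3](C)[C:2](N)=O`, going to `C/[N:3]=[C:4](\C)[N:1](O)[C:2](N)=O`. On seeing the structures, the forecaster thought of a migration of the carbamoyl carbon C2 from one nitrogen to the other across C4. The given changes are these: C2-N1 forms and N3-C2 breaks. N3-C4 rises to a double bond and C4-N1 drops to a single bond. N1 and N3 are both attached to C4, so the reacting atoms N1, C4, N3 and C2 close a ring of four atoms at the transition state.

How the forecast went from there. The forecaster reasoned that both partial bonds to C2 would have to exist at once in this small ring. It reasoned that C2 would have to become roughly tetrahedral while carrying two stretched bonds to nitrogen. The forecaster argued that the attacking lone pair on N1 would force the migrating group out of conjugation with N3. The amino group on C2 and the hydroxyl group on N1 were expected to help somewhat, but the forecaster pictured nothing that could act as a catalytic relay. The barrier was therefore expected to be of the kind that goes with uncatalysed shifts through four centres.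

On the position of the transition state, the forecaster judged that the bonding traded between the two sides would be of similar strength. The reaction should then be close to thermoneutral, and the forecaster concluded that the transition state would be central. For the geometry, the forecaster pictured C2 bridging the two nitrogens, and both partial bonds were expected to be clearly stretched. The breaking bond was expected to stay the shorter of the two, since the forecaster thought that the amide conjugation of the reactant would resist stretching.

Now what comes out, geometry to begin with. For reference, the reactant minimum has an N3-C2 distance of 1.40 Å at the reactant end of the path. The optimised saddle point shows an N3-C2 distance of 1.60 Å at the transition state. On this breaking bond: the forecast of 1.80 Å for N3-C2 came out 0.20 Å too long. The new bond is the next thing to look at, and the same structure has a C2-N1 distance of 1.79 Å. The forecast of 1.95 Å for C2-N1 came out 0.16 Å too long. This bond ends up with a C2-N1 distance of 1.41 Å at the product end of the path.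

How far along is the bonding? A convention to remember for later: the bond orders are of Wiberg's kind, in the IAO basis and the charges are IAO charges, at B3LYP-D3(BJ)/def2-SVP. At the saddle point the calculation finds C2-N1 with a bond order of 0.50 at the transition state and N3-C2 with a bond order of 0.70. The two bonds from C4 come with N3-C4 with a bond order of 1.46 and C4-N1 with a bond order of 1.33. Expressed as progress, C2-N1 has covered 48% of the way to its product bond order, and N3-C2 has covered 36% of the way to its product bond order. Over the pair, the two forming and breaking bonds have made 42% of their change in bond order on average. As to where the saddle point lies on the path, the blind forecast that the transition state would be central holds: the transition state is central.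

Charges, for my own bookkeeping: the migrating carbon goes from C2 with a charge of 0.49 e at the reactant end of the path to C2 with a charge of 0.50 e at the transition state.

Last, the energies. Convention: energies are given in electronic energy at ωB97M-V/def2-TZVP//B3LYP-D3(BJ)/def2-SVP in the gas phase, unless something else is named, and a barrier is counted from the minimum at the reactant end of the path. The two end minima are separated by a reaction energy of 1.4 kcal/mol in electronic energy between the minima at the two ends of the path at ωB97M-V/def2-TZVP//B3LYP-D3(BJ)/def2-SVP in the gas phase. The climb to the four-atom ring comes out as a 42.1 kcal/mol barrier in electronic energy above the minimum at the reactant end of the path at ωB97M-V/def2-TZVP//B3LYP-D3(BJ)/def2-SVP in the gas phase. With that number in hand, the blind forecast of 38.0 kcal/mol for the barrier in electronic energy above the minimum at the reactant end of the path at ωB97M-V/def2-TZVP//B3LYP-D3(BJ)/def2-SVP in the gas phase came out 4.1 kcal/mol too low.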